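In `C[Si](C)(C)O[C:4]1=[CH:1][CH:9]=[CH:2][C@@H:5]1[SiH3:6]>>C[Si](C)(C)O[C:4]1=[CH:5][C@@H:2]([SiH3:6])[CH:9]=[CH:1]1`, the forecaster's opening thought was for the silyl group on C5, the saturated carbon of the five-membered ring. The drawn structures make the bookkeeping plain. The ring runs C4, C1, C9, C2, C5 and back to C4, and the trimethylsiloxy group stands on C4 in both structures. The reactant has its double bonds at C1-C4 and C2-C9, and C5 carries the silyl group and one hydrogen. In the product the silyl group stands on C2, the neighbouring ring carbon. Si6-C5 breaks and Si6-C2 forms. C5-C4 rises to a double bond and C9-C1 rises to a double bond, while C2-C9 and C1-C4 drop to single bonds. Nothing changes at the oxygen or at the three methyl groups on the other silicon.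

As drawn, from left to right, this step is a [1,5]-sigmatropic shift of a silyl group around a cyclopentadiene ring.

The forecaster reasoned that silicon is a large, soft and polarizable atom. It reasoned that such an atom should bridge two ring carbons easily with long partial bonds. The forecaster pictured a five-coordinate-like arrangement at silicon, and it thought that this arrangement should come at small cost. The forecaster judged the carbon-silicon bond to be long and weak as well. It concluded that the barrier should be low.

On the shape of the saddle point, the forecaster argued that the trimethylsiloxy group on C4 could tug it slightly toward the reactant side, and it judged that the symmetry of the shift in a five-membered ring should outweigh that tug. It concluded that the transition state should be central. Both partial bonds to silicon were expected to stretch clearly beyond a normal silicon-carbon single bond. The forecaster inferred that the two should be nearly equal in length, with the forming Si6-C2 marginally the longer.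

Three questions now stand open: how long the two partial bonds are, how the change is shared out between them, and how high the climb is. The discussion here concerns one path only, and the geometry is the place to begin.

The bond that breaks enters as Si6-C5 at 1.91 Å at the reactant end of the path, and the calculation then has Si6-C5 at 2.14 Å at the transition state. The forecast of 2.32 Å for Si6-C5 was 0.18 Å too long. For the new bond the computed structures give Si6-C2 at 2.12 Å, with Si6-C2 at 1.92 Å at the product end of the path. The blind forecast of 2.38 Å for Si6-C2 at the transition state was 0.26 Å too long. Si6-C2 at the transition state, 2.12 Å, and Si6-C5, 2.14 Å, are about the same.

How far have the bonds come at the saddle point? Charges are IAO charges and bond orders are Wiberg bond orders in the IAO basis, at B3LYP-D3(BJ)/def2-SVP. The two bonds to silicon carry an Si6-C2 bond order of 0.45 at the transition state and an Si6-C5 bond order of 0.43. Si6-C2 stands at 53% of its change in bond order, and Si6-C5 stands at 50% of its change in bond order. On average the two forming and breaking bonds stand at 51% of their change in bond order. The blind forecast that the transition state would be central holds: the saddle point is central. Along the path the bonds change in one stage.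

The ring takes part as well, with a C5-C4 bond order of 1.29 at the transition state and a C9-C1 bond order of 1.44. Its other two changing bonds show a C2-C9 bond order of 1.34 and a C1-C4 bond order of 1.37.

The charges can be read atom by atom. The carbon that gives up silicon pairs a charge of -0.37 e on C5 at the reactant end of the path with a charge of -0.29 e on C5 at the transition state. For the receiving carbon the calculation has a charge of -0.19 e on C2 at the reactant end of the path and a charge of -0.27 e on C2 at the transition state. The migrating silicon shows a charge of 0.65 e on Si6 at the reactant end of the path and a charge of 0.68 e on Si6 at the transition state.

The energies remain. Barriers are counted from the minimum at the reactant end of the path; unless something else is named they are given in electronic energy, in the gas phase, at PBE0-D3(BJ)/def2-SVP//B3LYP-D3(BJ)/def2-SVP. The step comes with a reaction energy of 1.6 kcal/mol in electronic energy between the minima at the two ends of the path at PBE0-D3(BJ)/def2-SVP//B3LYP-D3(BJ)/def2-SVP in the gas phase. The climb to the saddle point comes out as a 13.6 kcal/mol barrier in electronic energy above the minimum at the reactant end of the path at PBE0-D3(BJ)/def2-SVP//B3LYP-D3(BJ)/def2-SVP in the gas phase. The blind forecast of 14.0 kcal/mol for the barrier in electronic energy above the minimum at the reactant end of the path at PBE0-D3(BJ)/def2-SVP//B3LYP-D3(BJ)/def2-SVP in the gas phase was 0.4 kcal/mol too high, which counts as a hit.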